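`C[C:4](C)=[S+:8][O-:6].CC(=O)[C:1]#[CH:7]`

Two methyl groups sit on C4, which is doubly bonded to S8, and S8 carries O6 in the sulfine `C[C:4](C)=[S+:8][O-:6]`. In the alkyne `[CH:7]#[C:1]C(C)=O`, C1 bears the acetyl group and C7 bears a hydrogen. The new bonds are C4-C7 and O6-C1, and C4-S8 drops to a single bond. The product ring holds five atoms: C1, C7, C4, S8 and O6.

The step drawn here, read from left to right, is a 1,3-dipolar cycloaddition of a sulfine (a thiocarbonyl oxide) to an alkyne.

The forecaster reasoned that the two methyl groups should make C4 the nucleophilic end of the dipole, but this is probably mistaken, as in a sulfine that end is usually the oxygen. It reasoned that the acetyl group should leave C7 electron-poor. The forecaster judged the sulfine a reactive dipole and the alkyne strongly activated, and it concluded that these two traits should set the height of the barrier. The forecaster expected a strong release of energy over the step, because a triple bond would become a double bond and two new bonds would form while only weak bonds would be given up.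

In what comes next, energies are given in electronic energy at ωB97M-V/def2-TZVP//B3LYP-D3(BJ)/def2-SVP in the gas phase, unless something else is named, and a barrier is counted from the separated molecules. For the saddle point of this step, the calculation finds a 20.0 kcal/mol barrier in electronic energy above the separated molecules at ωB97M-V/def2-TZVP//B3LYP-D3(BJ)/def2-SVP in the gas phase. The blind forecast of 15.0 kcal/mol for the barrier in electronic energy above the separated molecules at ωB97M-V/def2-TZVP//B3LYP-D3(BJ)/def2-SVP in the gas phase was 5.0 kcal/mol too low. Across the whole step the computed balance is a -51.8 kcal/mol reaction energy in electronic energy between the separate, relaxed molecules of the two sides at ωB97M-V/def2-TZVP//B3LYP-D3(BJ)/def2-SVP in the gas phase. As for that balance, the blind forecast of -38.0 kcal/mol for the reaction energy in electronic energy between the separate, relaxed molecules of the two sides at ωB97M-V/def2-TZVP//B3LYP-D3(BJ)/def2-SVP in the gas phase was 13.8 kcal/mol too high.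

The same saddle point carries other numbers when the kind of energy changes. With the zero-point term comes a 21.0 kcal/mol barrier in electronic energy with zero-point energy above the separated molecules at ωB97M-V/def2-TZVP//B3LYP-D3(BJ)/def2-SVP in the gas phase. The next kind of energy yields a 20.4 kcal/mol barrier in enthalpy above the separated molecules at ωB97M-V/def2-TZVP//B3LYP-D3(BJ)/def2-SVP in the gas phase.

The free energy of activation is the free-energy difference between the saddle point and the starting point of the count, the quantity that transition-state theory places in the exponent of the rate constant. For this step the calculation has a 34.0 kcal/mol barrier in free energy (harmonic, 1 atm) above the separated molecules at ωB97M-V/def2-TZVP//B3LYP-D3(BJ)/def2-SVP in the gas phase. The treatment of the low modes brings a 34.5 kcal/mol barrier in free energy (low modes after Grimme, 1 atm) above the separated molecules at ωB97M-V/def2-TZVP//B3LYP-D3(BJ)/def2-SVP in the gas phase. With the standard state changed, the two treatments stand at a 32.1 kcal/mol barrier in free energy (harmonic, 1 M) above the separated molecules at ωB97M-V/def2-TZVP//B3LYP-D3(BJ)/def2-SVP in the gas phase and a 32.6 kcal/mol barrier in free energy (low modes after Grimme, 1 M) above the separated molecules at ωB97M-V/def2-TZVP//B3LYP-D3(BJ)/def2-SVP in the gas phase.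

Where the count begins is a separate choice. The two partners also form a complex, and from that zero the calculation has a 27.2 kcal/mol barrier in electronic energy above the complex of the two partners at ωB97M-V/def2-TZVP//B3LYP-D3(BJ)/def2-SVP in the gas phase. Its free-energy counterpart is a 29.4 kcal/mol barrier in free energy (harmonic, 1 atm) above the complex of the two partners at ωB97M-V/def2-TZVP//B3LYP-D3(BJ)/def2-SVP in the gas phase.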